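Let us read the drawing before anything else. The reactant is `C/C=C\[N@@H+:8]([O-:7])[CH3:9]`. N8 carries four things: a hydrogen, the methyl carbon C9, the oxygen O7 and a propenyl group whose double bond sits right next to nitrogen. N8 is drawn with a positive formal charge and O7 with a negative one, and O7 has no partner other than N8. The product is `C/C=C\[NH:8][O:7][CH3:9]`. There both formal charges are gone, the methyl carbon hangs on O7, and N8 keeps its hydrogen, its oxygen and its propenyl group.

Which bonds have to change? Only two. C9-N8 breaks, and C9-O7 forms. N8 and O7 are bonded to each other on both sides, so the three reacting atoms make a three-membered ring at the saddle point, with the methyl carbon as the corner that has two partial bonds.

What would one say from the structures alone? A forecaster who saw only the drawings reasoned that a methyl shift between two neighbouring electronegative atoms should be costly, because the migrating carbon could not keep good overlap with both partners at once. It reasoned that the collapse of the charge-separated reactant to a neutral product should give a driving force, so the barrier was expected to lie below that of a thermoneutral shift. The forecaster thought that the propenyl group could take up the developing lone pair on nitrogen, which should help the transition state somewhat. On geometry, the forecaster argued that the short distance between nitrogen and oxygen should make the two partial bonds to carbon alike in length. The forecaster judged that the breaking bond would be slightly further along than the forming one, since it expected the driving force to leave the new bond relatively undeveloped.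

Now the picture at the saddle point itself. The calculation gives lengths of 1.83 Å for C9-N8 and 1.92 Å for C9-O7 at the transition state. On the breaking bond: the forecast of 2.00 Å for C9-N8 is 0.17 Å longer than the calculated value. On the forming bond: the forecast of 1.95 Å for C9-O7 is 0.03 Å longer than the calculated value and counts as a hit.

How far has each bond changed in that picture? For this we need a convention: the bond orders are of Wiberg's kind, in the IAO basis and the charges are IAO charges, at B3LYP-D3(BJ)/def2-SVP on the data set's geometries. The calculation gives a bond order of 0.47 for C9-N8 at the transition state and a bond order of 0.40 for C9-O7. Expressed as shares of each bond's change: C9-N8 has made 49% of its change in bond order, and C9-O7 has made 37% of its change in bond order. On the comparison of the two bonds: the blind forecast that C9-N8 would be further along than C9-O7 at the transition state has the numbers leaning in its favour: they put C9-N8 ahead, though not by enough on every measure for a firm call. For the pair as a whole, on average the two forming and breaking bonds stand at 43% of their change in bond order at the transition state. On where the saddle point stands between the two sides: this is a central transition state.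

Where does the charge sit in the three-membered ring? The calculation puts a charge of -0.55 e on O7 at the transition state, beside a charge of -0.15 e on C9 and a charge of -0.06 e on N8.

Only now do we ask about energies, and we fix the convention before we write one on the board: the level is B3LYP-D3/TZVP in the gas phase and the energies are given in electronic energy, unless something else is named; a barrier is counted from the reactant as the data set optimised it on its own. The RGD1 data set gives the energies, at B3LYP-D3/TZVP; ours, on the set's geometries, are the bond orders and charges, at B3LYP-D3(BJ)/def2-SVP; the set assigned the saddle point to this reaction with a trained classifier, and it reports no path followed from it at a DFT level. The data set lists this step in the opposite direction: the side told here as the reactant is the one that it lists as the product, and the barrier told here is counted from the data set's own energies of the saddle point and of that side.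

How high is the climb? The calculation gives a 54.8 kcal/mol barrier in electronic energy at B3LYP-D3/TZVP in the gas phase (above the reactant as the data set optimised it on its own). On the barrier: the blind forecast of 40.0 kcal/mol for the barrier in electronic energy at B3LYP-D3/TZVP in the gas phase (above the reactant as the data set optimised it on its own) lies 14.8 kcal/mol under the calculated value.

How do the two sides compare? The calculation gives a reaction energy in electronic energy at B3LYP-D3/TZVP in the gas phase (between the molecules of the two sides, each as the data set optimised it on its own) that comes to -18.7 kcal/mol. For the way back, from the methoxy compound to the charge-separated form, the calculation gives a 73.6 kcal/mol reverse barrier in electronic energy at B3LYP-D3/TZVP in the gas phase (above the product as the data set optimised it on its own).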